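The starting material `C[C@@H:3]1[C:7](O[Si](C)(C)C)=[CH:9][CH2:2][S:4]1(=O)=O` is a five-membered ring with one sulfur in it. That sulfur, S4, carries two oxygens and has a carbon on either side. On one side stands C2, a plain methylene. On the other stands C3, which bears a methyl group and one hydrogen. C3 is also bonded to C7, and C7 carries the oxygen of the trimethylsilyl ether. C7 is double-bonded to C9. C9 is bonded to C2, and that completes the ring.

The reaction as drawn is `C[Si](C)(C)O[C:7]1=[CH:9][CH2:2][S:4](=O)(=O)[C@@H:3]1C>>C[Si](C)(C)O/[C:7](=[CH:3]/C)[CH:9]=[CH2:2].O=[S:4]=O`. As drawn, from left to right, this step is a cheletropic loss of sulfur dioxide from a 3-sulfolene to a diene. Reading the two sides against each other, C3-S4 breaks and C2-S4 breaks, and the sulfur leaves with its two oxygens as `O=S=O`. In the carbon framework that stays behind, C3-C7 rises to a double bond, C9-C2 rises to a double bond, and C7-C9 drops to a single bond. The diene `[CH2:2]=[CH:9]/[C:7](=[CH:3]\C)O[Si](C)(C)C` keeps the methyl group on C3 and the silyl ether on C7.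

The drawing leaves open how the two breaks are timed, where the transition state lies and how high it stands. Before any numbers, a note on terms: unless something else is named, an energy here is an electronic energy at B3LYP-D3(BJ)/def2-SVP in the gas phase, and a barrier is counted from the minimum at the reactant end of the path. Bond orders are Wiberg bond orders in the IAO basis.

Do the two ring bonds to sulfur go at the same moment, or one after the other? Along the path C2-S4 changes before C3-S4. Where on the path does each of them reach its midpoint? C2-S4 reaches half of its change at 39% of the stretch of the path in which the bonds change, and C3-S4 reaches half of its change at 58% of that stretch. Along the path the bonds change in one stage.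

And where does the transition state lie? The transition state lies at 48% of the stretch of the path in which the bonds change, and judged by how far the bond changes have come, the transition state is central. S4 is the atom to look at there: 48% into the stretch of the path in which the bonds change, the electronic energy at B3LYP-D3(BJ)/def2-SVP in the gas phase stands at 18.8 kcal/mol above the minimum at the reactant end of the path; C3-S4 is 2.10 Å long (bond order 0.50), C2-S4 is 2.46 Å long (0.28). Which of the two bonds has come further at the transition state? C2-S4 is further along than C3-S4 at the transition state.

For this step the calculation finds a barrier of 18.8 kcal/mol in electronic energy above the minimum at the reactant end of the path at B3LYP-D3(BJ)/def2-SVP in the gas phase. Right beside it stands a barrier of 35.0 kcal/mol in electronic energy above the minimum at the reactant end of the path at ωB97M-V/def2-TZVP//B3LYP-D3(BJ)/def2-SVP in the gas phase.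

Look once more at C3-S4 and C2-S4: 98% into the stretch of the path in which the bonds change, the electronic energy at B3LYP-D3(BJ)/def2-SVP in the gas phase stands at 8.2 kcal/mol above the minimum at the reactant end of the path; C3-S4 is 2.61 Å long (bond order 0.15), C2-S4 is 2.95 Å long (0.04). The point at 98% of that stretch is not the path's end: its energy stands 7.7 kcal/mol above the minimum at the product end of the path. The step as a whole comes with a 0.5 kcal/mol reaction energy in electronic energy between the minima at the two ends of the path at B3LYP-D3(BJ)/def2-SVP in the gas phase. With the geometries unchanged, a better level, ωB97M-V/def2-TZVP, gives this step a reaction energy of +15.8 kcal/mol.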